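Here a methyl group sits on the imine nitrogen and a trifluoromethoxy group on the diazo carbon: `C/[N:9]=[CH:3]/[C:1](OC(F)(F)F)=[N+:6]=[N-:5]>>C[n:9]1[cH:3][c:1](OC(F)(F)F)[n:6][n:5]1`. The step drawn here, read from left to right, is a ring closure of an alpha-diazoimine to a 1,2,3-triazole.

Start with the reactant, `C/[N:9]=[CH:3]/[C:1](=[N+:6]=[N-:5])OC(F)(F)F`, an open chain with no ring anywhere in it. Reading along the chain from the left, a methyl group is attached to N9, N9 carries a double bond to C3, and C3 bears one hydrogen and a single bond to C1. That puts C3 between the imine nitrogen and the diazo carbon. C1 holds the oxygen of the trifluoromethoxy group, with three fluorines on the carbon beyond that oxygen. The chain then runs on through the diazo unit: C1 is double-bonded to N6, and N6 is double-bonded to N5. As drawn, N6 carries the formal plus charge and N5 the formal minus charge, and the molecule as a whole is neutral. The two ends that have to meet are N9 and N5, the terminal nitrogen, which is attached to N6 alone. No atom leaves and none comes in, so the two drawn structures are isomers.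

N9-N5 forms, joining the imine nitrogen to the end of the diazo unit. N9-C3 and C1-N6 drop to single bonds, and C3-C1 gains double-bond character. The product, `C[n:9]1[cH:3][c:1](OC(F)(F)F)[n:6][n:5]1`, is a neutral five-membered ring of three nitrogens and two carbons, closed by that new bond. N9 keeps its methyl group, C3 its hydrogen and C1 its trifluoromethoxy group, and the formal charges of the diazo unit are gone.

Electronic energies in the gas phase, barriers from the reactant at its lowest located minimum; both levels on geometries from B3LYP-D3(BJ)/def2-SVP. From M06-2X/def2-TZVP to ωB97M-V/def2-TZVP this step's barrier goes from 9.2 kcal/mol to 7.6 kcal/mol: by -1.6 kcal/mol. The 64 steps of its class computed alike show -2.4 kcal/mol in the median for that change, eight of ten between -3.0 kcal/mol and -1.9 kcal/mol: this step lies over the upper end of that span. In eight of ten or more of these steps the class's median, added to the barrier at M06-2X/def2-TZVP, gave the barrier at ωB97M-V/def2-TZVP to within 0.6 kcal/mol: on a next step of the class computed alike allow for that much. On this step itself 9.2 kcal/mol with the median added gives 6.8 kcal/mol, 0.8 kcal/mol from the 7.6 kcal/mol at ωB97M-V/def2-TZVP: outside that allowance.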